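`COC[C@H:1](C)[C:6](=O)[N:5]=[N+:4]=[N-:7]>>COC[C@H:1](C)[N:5]=[C:6]=O.[N:4]#[N:7]`

`COC(=O)C[C@H:1](C)[C:6](=O)[N:5]=[N+:4]=[N-:7]>>COC(=O)C[C@H:1](C)[N:5]=[C:6]=O.[N:4]#[N:7]`

Taken from left to right as drawn, the one reaction is a Curtius rearrangement and so is the other.

Both reactions have the same reacting unit. On the left-hand side of the methoxymethyl member and of the (methoxycarbonyl)methyl member stands one molecule, an acyl azide, in which the stereocentre C1 is bonded to the carbonyl carbon C6 and C6 is bonded to N5; the azide chain consists of N5, N4 and N7 in that order. The right-hand side of each member holds two molecules: an isocyanate, in which N5 stands between C1 and C6, and dinitrogen, made up of N4 and N7. The new bond C1-N5 forms, while C1-C6 and N5-N4 break. C6-N5 rises to a double bond, and N4-N7 rises to a triple bond. One group is changed from one member to the other: the methoxymethyl group in the methoxymethyl member, the (methoxycarbonyl)methyl group in the (methoxycarbonyl)methyl member. Each is attached through a methylene carbon. Beyond that carbon, the first group has a methoxy oxygen and the second a carbonyl carbon bearing a methoxy group. On each side the group sits directly on C1, itself an atom whose bonds change, and its oxygen atoms lie further off.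

Reaction energies are ranked with their signs, the more negative being the lower, and not ranked at 1.0 kcal/mol or less apart; one definition serves both members: right-hand side less left-hand side, taken between the separate, relaxed molecules of the two sides; the same structures, those optimised in the gas phase, are used in both media; the level B3LYP-D3(BJ)/def2-SVP and electronic energy are common to the four reaction energies.

For the reaction energy in the gas phase the calculation returns -46.1 kcal/mol for the methoxymethyl member and -44.1 kcal/mol for the (methoxycarbonyl)methyl member; the difference comes to 2.0 kcal/mol, and the lower value belongs to the methoxymethyl member.

In a conductor-like polarizable continuum model of acetonitrile, -46.1 kcal/mol is computed as the reaction energy of the methoxymethyl member, -43.4 kcal/mol as that of the (methoxycarbonyl)methyl member; the difference comes to 2.7 kcal/mol, and the lower value belongs to the methoxymethyl member.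

Subtracting the methoxymethyl member's reaction energy from the (methoxycarbonyl)methyl member's gives the energy of a formal exchange: the (methoxycarbonyl)methyl member's reaction forwards, the methoxymethyl member's backwards.

Between the gas phase and the conductor-like model of acetonitrile the shifts in reaction energy are 0.0 kcal/mol for the methoxymethyl member, +0.7 kcal/mol for the (methoxycarbonyl)methyl member; the difference reads +2.0 kcal/mol in the gas phase and +2.7 kcal/mol in the conductor-like model of acetonitrile and so changes by 0.7 kcal/mol.

From 203 reactions of this class 297 pairs were formed and counted: the median shift of a reaction energy is 0.6 kcal/mol in size, the median change of a difference 0.4 kcal/mol; eight in ten differences change by 0.9 kcal/mol or less; ranking is possible in the gas phase for 148 pairs: in the conductor-like model of acetonitrile the ranking comes out the same in 124, opposite in none, too close to call in 24; this pair was itself counted.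

In the case of one more pair from this class, estimate the difference in the conductor-like model of acetonitrile by the one in the gas phase; eight times out of ten the two lie within 0.9 kcal/mol; in 124 of the 148 ranked pairs the lower member stays the same; one reaction energy alone shifts by 0.6 kcal/mol in the median, more than the 0.4 kcal/mol of a difference but short of double; the accuracy of the continuum model is not what these counts test.

The rule, applied to this pair, misses by 0.7 kcal/mol, within the 0.9 kcal/mol allowed; and the methoxymethyl member keeps the lower reaction energy from the gas phase to the conductor-like model of acetonitrile.

How often such an estimate holds was counted on some computed cases of the class; for further cases it may hold less often.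

With the geometries unchanged, a better level, ωB97M-V/def2-TZVP, gives gas-phase reaction energies of -55.1 kcal/mol for the methoxymethyl member and -52.0 kcal/mol for the (methoxycarbonyl)methyl member.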